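`CC(=O)c1cccc([C:9]#[N+:4][S-:8])c1.[CH:7]#[CH:2]>>CC(=O)c1cccc(-[c:9]2[n:4][s:8][cH:2][cH:7]2)c1`

`COCc1cccc([C:9]#[N+:4][S-:8])c1.[CH:7]#[CH:2]>>COCc1cccc(-[c:9]2[n:4][s:8][cH:2][cH:7]2)c1`

The pair shown is made of two reactions of a single class: each time, from left to right as drawn, a 1,3-dipolar cycloaddition of a nitrile sulfide to an alkyne.

The single change between the two structures lies in one substituent of the benzene ring: the acetyl member carries an acetyl group there, the methoxymethyl member a methoxymethyl group. The acetyl group is bound to the ring through its carbonyl carbon, the methoxymethyl group through its methylene carbon. On the left-hand side of each reaction stand two molecules: the aryl nitrile sulfide, with a triple bond C9-N4, a positive formal charge on N4 and a negative one on S8, and the alkyne, with a triple bond C7-C2. On the right-hand side stands one molecule, in which these five atoms make up a five-membered ring that carries the aryl group on C9. Two bonds are new in both reactions: C9-C7 and S8-C2. No bond is gone; C9-N4 and C7-C2 are ring bonds on the right-hand side, and the formal charges on N4 and S8 have disappeared. The changed group stands on none of the labelled atoms and next to none. On each side it occupies the ring position meta to the ring carbon that bears C9, with one ring carbon between the two substituted positions.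

The level B3LYP-D3(BJ)/def2-SVP and electronic energy are common to the four reaction energies; the four numbers rest on the structures optimised in the gas phase; either member's reaction energy is a difference between the separate, relaxed molecules of the two sides: right-hand side less left-hand side; lower means more negative or less positive, and a lower member is named only where the two differ by more than 1.0 kcal/mol. In the gas phase the acetyl member shows a reaction energy of -83.9 kcal/mol, the methoxymethyl member one of -82.6 kcal/mol: a difference of 1.3 kcal/mol, and the acetyl member lies lower. For the reaction energy in a conductor-like polarizable continuum model of toluene the calculation returns -81.8 kcal/mol for the acetyl member and -80.6 kcal/mol for the methoxymethyl member; the difference comes to 1.2 kcal/mol, and the lower value belongs to the acetyl member. The difference, the methoxymethyl member's reaction energy less the acetyl member's, is what a formal exchange would cost or give: the methoxymethyl member's reaction forwards together with the acetyl member's backwards. As the medium changes, the acetyl member's reaction energy shifts by +2.1 kcal/mol, the methoxymethyl member's by +2.0 kcal/mol: the difference goes from +1.3 kcal/mol to +1.2 kcal/mol, a change of 0.1 kcal/mol. From 325 reactions of this class 434 pairs were formed and counted: a pair's difference changes by a median of 0.2 kcal/mol, against 1.8 kcal/mol for a reaction energy alone, both as sizes; in eight pairs out of ten the change is 0.5 kcal/mol or less; for the 229 pairs that can be ranked in the gas phase, the ranking in the conductor-like model of toluene is the same in 209, reversed in none and too close to call in 20; this pair was itself counted for the class. Given a further pair from this class, the difference in the gas phase serves as the estimate in the conductor-like model of toluene, to within 0.5 kcal/mol eight times out of ten; the ranking is kept in 209 of 229 ranked pairs; for a single reaction energy the median shift is 1.8 kcal/mol: at least twice a difference's 0.2 kcal/mol; whether the continuum model is right in itself, these counts do not say. Held against that rule, this pair's difference changes by 0.1 kcal/mol, within the rule's 0.5 kcal/mol; and the acetyl member keeps the lower reaction energy from the gas phase to the conductor-like model of toluene.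

How often such an estimate holds was counted on some computed cases of the class; for further cases it may hold less often.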